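A: Start with what the forecaster had in front of it: the structures, the bonds that change, the level and the medium. It saw no number of the calculation.

B: Show me the step as it was drawn.

A: The step runs `COc1cccc(-c2ccc[c:1]([N:9]=[N+:6]=[N-:2])[n:4]2)c1>>COc1cccc(-c2ccc[c:1]3[n:9][n:6][n:2][n:4]23)c1`. As drawn, from left to right, this step is an azide-tetrazole ring closure.

B: Read the left side for me.

A: The left side is a pyridine ring with an azide chain on C1. The chain runs from N9 through N6 to the terminal N2. C1 is bonded to the ring nitrogen N4. On the other side of N4, the ring carbon carries a methoxyphenyl group.

B: And the right side?

A: N2 is bonded to N4, so the chain has closed back onto the ring. C1, N9, N6, N2 and N4 now make up a second ring, and N4-N2 is the new bond.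

B: What did the forecaster make of that closure?

A: The forecaster reasoned that the lone pair on N4 would act as the nucleophile and the terminal nitrogen N2 as the electrophile.

B: Which features should count for the height of the climb?

A: The forecaster judged that the methoxy group was too remote to change anything. It expected the aryl group beside N4 to push its ortho hydrogen toward N2 once the ring had closed. Part of that cost should already be felt at the transition state, raising the barrier somewhat. The forecaster reasoned that the barrier should be that of a plain closure plus this cost.

B: And the geometry at the saddle point?

A: The forecaster pictured the azide bent and the new bond N4-N2 still long at that point.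

B: Where on the path should that point lie?

A: The forecaster reasoned that the step would be close to thermoneutral, so the transition state should sit central.

B: Then to the calculation. Take N4-N2, the bond that forms. What does it look like in the closed ring?

A: The calculation closes the ring with N4-N2 measuring 1.36 Å at the product end of the path.

B: And at the saddle point?

A: The optimised structure there has N4-N2 measuring 1.97 Å at the transition state. The forecast of 1.95 Å for N4-N2 is 0.02 Å shorter than the calculated value and counts as a hit.

B: Take the two atoms at the ends of that bond.

A: By bond order is meant the Wiberg bond order in the IAO basis, by charge the IAO charge, at B3LYP-D3(BJ)/def2-SVP. The reactant has N4 with a charge of -0.33 e at the reactant end of the path, and the saddle point has N4 with a charge of -0.19 e at the transition state. For the terminal atom of the chain, the reactant has N2 with a charge of -0.14 e at the reactant end of the path, and the saddle point has N2 with a charge of -0.09 e at the transition state.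

B: How far along are the bonds at that point?

A: The saddle point shows N4-N2 with a bond order of 0.46, beside C1-N9 with a bond order of 1.18 and N6-N2 with a bond order of 2.07. N4-N2 has covered 38% of the way to its product bond order. The blind forecast that the transition state would be central does not hold: the transition state is early.

B: And the course of the change along the path?

A: Along the path the bonds change in one stage.

B: Now the energies.

A: What follows is free energy (harmonic, 1 atm) at ωB97M-V/def2-TZVP on geometries from B3LYP-D3(BJ)/def2-SVP in the gas phase wherever nothing else is named, with each barrier counted from the minimum at the reactant end of the path.

B: What lies between the two ends?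

A: The step carries a -0.8 kcal/mol reaction energy in free energy (harmonic, 1 atm) between the minima at the two ends of the path at ωB97M-V/def2-TZVP//B3LYP-D3(BJ)/def2-SVP in the gas phase.

B: Does a continuum around the molecule touch the climb?

A: Going from the gas phase to a conductor-like polarizable continuum model of toluene at B3LYP-D3(BJ)/def2-SVP, in electronic energy, moves the barrier, counted from the reactant at its lowest located minimum, by 0.8 kcal/mol, which counts as about the same. Going from the gas phase to the SMD (solvation model based on density) continuum model of acetonitrile at B3LYP-D3(BJ)/def2-SVP, in electronic energy, lowers the barrier, counted from the reactant at its lowest located minimum, by 2.3 kcal/mol.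

B: And the barrier itself?

A: On the geometries optimised at B3LYP-D3(BJ)/def2-SVP, the saddle point's and those of the minima on both sides, the barrier in free energy (harmonic, 1 atm) above the minimum at the reactant end of the path in the gas phase comes to 21.1 kcal/mol at B3LYP-D3(BJ)/def2-SVP, 22.2 kcal/mol at M06-2X/6-311+G(d,p), 20.9 kcal/mol at ωB97X-D/6-311+G(d,p), 21.9 kcal/mol at ωB97X-D/def2-TZVP and 20.2 kcal/mol at ωB97M-V/def2-TZVP. The blind forecast of 22.0 kcal/mol for the barrier in free energy (harmonic, 1 atm) above the minimum at the reactant end of the path at ωB97M-V/def2-TZVP//B3LYP-D3(BJ)/def2-SVP in the gas phase lies 1.8 kcal/mol over the calculated value and counts as a hit.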